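How far does the barrier of this step differ from one level of theory to another, and where do I begin?

Begin with the two molecules as drawn. In `O=[C:7]=[C:5](Cl)Cl`, C5 carries two chlorine atoms and is double-bonded to C7, and C7 carries the oxygen through a second double bond. In `C[C:8]#[C:1]C1CCCC1`, C8 and C1 share a triple bond; C8 carries a methyl group and C1 carries a cyclopentyl ring.

Now set the two sides next to each other: `O=[C:7]=[C:5](Cl)Cl.C[C:8]#[C:1]C1CCCC1>>C[C:8]1=[C:1](C2CCCC2)[C:7](=O)[C:5]1(Cl)Cl`. Go through them atom by atom. C5 is bonded to C8 on the right, and C7 is bonded to C1, so two bonds form: the new bond C5-C8 and the new bond C7-C1. C5-C7 drops to a single bond, and C1-C8 drops to a double bond. In `C[C:8]1=[C:1](C2CCCC2)[C:7](=O)[C:5]1(Cl)Cl`, the atoms C8, C1, C7 and C5 make a four-membered ring. The chlorine atoms stay on C5, the oxygen on C7, the methyl group on C8 and the cyclopentyl ring on C1.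

The step drawn here, read from left to right, is a [2+2] cycloaddition of a ketene with an alkyne to a cyclobutenone.

The saddle point and the minima on both sides were optimised at B3LYP-D3(BJ)/def2-SVP. The three other levels are M06-2X/def2-TZVP, ωB97M-V/def2-TZVP and ωB97X-D/def2-TZVP, each a single point on those geometries, and we take them in that order. Two questions are open. Which way does each of them shift the barrier, and by how much? And how high is the barrier at each level?

Unless the sentence names something else, read every energy as electronic energy at B3LYP-D3(BJ)/def2-SVP in the gas phase and every barrier as measured from the separated molecules.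

Take the shifts one at a time. For the first of the three levels, in electronic energy in the gas phase, the change from B3LYP-D3(BJ)/def2-SVP to M06-2X/def2-TZVP//B3LYP-D3(BJ)/def2-SVP raises the barrier, counted from the separated molecules, by 7.4 kcal/mol. Turning to the second, in electronic energy in the gas phase, the change from B3LYP-D3(BJ)/def2-SVP to ωB97M-V/def2-TZVP//B3LYP-D3(BJ)/def2-SVP raises the barrier, counted from the separated molecules, by 6.7 kcal/mol. For the third, in electronic energy in the gas phase, the change from B3LYP-D3(BJ)/def2-SVP to ωB97X-D/def2-TZVP//B3LYP-D3(BJ)/def2-SVP raises the barrier, counted from the separated molecules, by 7.2 kcal/mol.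

Now to the height of the barrier at each level. With the saddle point and the minima on both sides kept as optimised at B3LYP-D3(BJ)/def2-SVP, the barrier in electronic energy above the separated molecules in the gas phase comes to 3.4 kcal/mol at B3LYP-D3(BJ)/def2-SVP, 10.8 kcal/mol at M06-2X/def2-TZVP, 10.1 kcal/mol at ωB97M-V/def2-TZVP and 10.6 kcal/mol at ωB97X-D/def2-TZVP.

That leaves the other end of the path, the drawn product set against the two reactants. What energy separates the two sides at each level? The calculation assigns the step a -62.5 kcal/mol reaction energy at B3LYP-D3(BJ)/def2-SVP in the gas phase, in electronic energy, between the separate, relaxed molecules of the two sides. Taking the three other levels in the same order, the step carries a -55.0 kcal/mol reaction energy at M06-2X/def2-TZVP//B3LYP-D3(BJ)/def2-SVP in the gas phase, in electronic energy, between the separate, relaxed molecules of the two sides. Next stands a -59.7 kcal/mol reaction energy at ωB97M-V/def2-TZVP//B3LYP-D3(BJ)/def2-SVP in the gas phase, in electronic energy, between the separate, relaxed molecules of the two sides. The third of them brings a -59.9 kcal/mol reaction energy at ωB97X-D/def2-TZVP//B3LYP-D3(BJ)/def2-SVP in the gas phase, in electronic energy, between the separate, relaxed molecules of the two sides.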